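`CC(=O)[C@H:4]1[CH:8]=[CH:5][CH2:3][S@@:7](=O)[O:9]1`

An acetyl group sits on C4. C4 also carries the ring oxygen O9, and O9 is bonded to S7. S7 has a second oxygen outside the ring and is bonded to the methylene carbon C3. C5 and C8 complete the ring between C3 and C4, and they share its one carbon-carbon double bond.

I write the step as drawn: `CC(=O)[C@H:4]1[CH:8]=[CH:5][CH2:3][S@@:7](=O)[O:9]1>>CC(=O)/[CH:4]=[CH:8]\[CH:5]=[CH2:3].O=[S:7]=[O:9]`

The step drawn here, read from left to right, is a retro-hetero-Diels-Alder loss of sulfur dioxide from a sultine to a diene.

Two bonds must break: C3-S7 and C4-O9. C3-C5 rises to a double bond. C8-C4 rises to a double bond. C5-C8 drops to a single bond. S7-O9 rises to a double bond.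

Now, what should this cost? The forecaster judged this ring fragile toward loss of sulfur dioxide, and it expected a barrier to match. The forecaster reasoned that the acetyl group could conjugate with the forming diene, and that this should help both the transition state and the product. It thought that the cis product would be twisted, and that this would cost something at both points. The forecaster concluded that the ring should stay below the separated molecules in bare electronic energy, so it expected an uphill step.

I need an energy now. Energies are given in electronic energy at ωB97M-V/def2-TZVP//B3LYP-D3(BJ)/def2-SVP in the gas phase, unless something else is named, and a barrier is counted from the reactant at its lowest located minimum. The path computed for this step runs through the exo saddle point. The calculation arrives at a barrier in electronic energy above the reactant at its lowest located minimum at ωB97M-V/def2-TZVP//B3LYP-D3(BJ)/def2-SVP in the gas phase that comes to 30.5 kcal/mol. As for the height of that climb, the blind forecast of 26.0 kcal/mol for the barrier in electronic energy above the reactant at its lowest located minimum at ωB97M-V/def2-TZVP//B3LYP-D3(BJ)/def2-SVP in the gas phase lies 4.5 kcal/mol under the calculated value.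

I move through the kinds of energy. Next I take a barrier in electronic energy with zero-point energy above the reactant at its lowest located minimum at ωB97M-V/def2-TZVP//B3LYP-D3(BJ)/def2-SVP in the gas phase that comes to 28.8 kcal/mol.

The enthalpy of activation is the heat taken up at constant pressure in going from the reactant to the transition state. Here I find a barrier in enthalpy above the reactant at its lowest located minimum at ωB97M-V/def2-TZVP//B3LYP-D3(BJ)/def2-SVP in the gas phase that comes to 29.1 kcal/mol. Then comes a barrier in free energy (harmonic, 1 atm) above the reactant at its lowest located minimum at ωB97M-V/def2-TZVP//B3LYP-D3(BJ)/def2-SVP in the gas phase that comes to 28.6 kcal/mol. Treating the low modes gives a barrier in free energy (low modes after Grimme, 1 atm) above the reactant at its lowest located minimum at ωB97M-V/def2-TZVP//B3LYP-D3(BJ)/def2-SVP in the gas phase that comes to 28.4 kcal/mol. The other standard state gives a barrier in free energy (low modes after Grimme, 1 M) above the reactant at its lowest located minimum at ωB97M-V/def2-TZVP//B3LYP-D3(BJ)/def2-SVP in the gas phase that comes to 28.4 kcal/mol.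

Now I keep the geometries and change the method. On the geometries optimised at B3LYP-D3(BJ)/def2-SVP, the saddle point's and those of the minima on both sides, the barrier in electronic energy above the reactant at its lowest located minimum in the gas phase comes to 23.9 kcal/mol at B3LYP-D3(BJ)/def2-SVP, 22.2 kcal/mol at B3LYP-D3(BJ)/6-31G(d), 26.3 kcal/mol at PBE0-D3(BJ)/def2-TZVP, 30.7 kcal/mol at ωB97X-D/6-311+G(d,p) and 30.5 kcal/mol at ωB97M-V/def2-TZVP. I take one shift. Set against B3LYP-D3(BJ)/def2-SVP, ωB97X-D/6-311+G(d,p)//B3LYP-D3(BJ)/def2-SVP raises the barrier, counted from the reactant at its lowest located minimum, by 6.8 kcal/mol, both in electronic energy in the gas phase.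

The medium comes last for the barrier. Going from the gas phase to the SMD (solvation model based on density) continuum model of acetonitrile at B3LYP-D3(BJ)/def2-SVP, in electronic energy, moves the barrier, counted from the reactant at its lowest located minimum, by 0.2 kcal/mol, which counts as about the same.

Where does the step lead? The path ends at a reaction energy of 4.1 kcal/mol in electronic energy between the minima at the two ends of the path at ωB97M-V/def2-TZVP//B3LYP-D3(BJ)/def2-SVP in the gas phase. The calculation also reaches a reaction energy of 8.2 kcal/mol in electronic energy between the separate, relaxed molecules of the two sides at ωB97M-V/def2-TZVP//B3LYP-D3(BJ)/def2-SVP in the gas phase. The blind forecast of 7.0 kcal/mol for the reaction energy in electronic energy between the separate, relaxed molecules of the two sides at ωB97M-V/def2-TZVP//B3LYP-D3(BJ)/def2-SVP in the gas phase lies 1.2 kcal/mol under the calculated value and counts as a hit.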